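Question: for the addition shown as `Cl[C:4]#[N+:3][O-:9].C[C:7](C)=[CH:6]c1ccccc1>>C[C:7]1(C)[C:4](Cl)=[N:3][O:9][C@@H:6]1c1ccccc1`, what would one forecast from the structures alone for the barrier, for the lengths of the two new bonds at the transition state and for its position along the path, and what does the calculation give?

The forecaster thought of a cycloaddition in which a three-atom unit adds across a carbon-carbon double bond in one event. As drawn, the C4-C7 bond forms and the O9-C6 bond forms, and the product holds a ring of five atoms. C7 carries two methyl groups, C6 carries the phenyl ring, and C4 carries the chlorine. Partner A is `[O-:9][N+:3]#[C:4]Cl`, which bears N3, C4 and O9, and partner B is `C[C:7](C)=[CH:6]c1ccccc1`, which bears C6 and C7.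

The forecaster reasoned that both partial bonds would be long at the saddle point. It expected the contact at the carbon end of the three-atom unit to be the shorter of the two, and it thought that the oxygen end would catch up afterwards. The forecaster argued that the two methyl groups and the loss of conjugation between the phenyl ring and the alkene would make the climb harder than for a plain alkene. It also thought that the electronic pairing of the two molecules should still be reasonably good. On the position, the forecaster reasoned that a large release of energy would be set against considerable reorganisation of both molecules, so that the transition state should lie near the middle of the path.

Now the computed geometry. At the saddle point the reacting atoms form a ring of five atoms, and the optimised structure has a C4-C7 distance of 2.29 Å at the transition state. The forecast of 2.25 Å for C4-C7 was 0.04 Å too short, which counts as a hit. The same bond ends with a C4-C7 distance of 1.52 Å at the product end of the path. The second contact to ask about is the one at oxygen, for which the calculation finds an O9-C6 distance of 2.49 Å at the transition state. Concerning this distance, the forecast of 2.35 Å for O9-C6 was 0.14 Å too short, which counts as a hit. In the ring as closed, there is an O9-C6 distance of 1.45 Å at the product end of the path.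

The cost of bending the two molecules comes next, and it needs a convention: unless something else is named, an energy here is an electronic energy at ωB97M-V/def2-TZVP on geometries from B3LYP-D3(BJ)/def2-SVP in the gas phase, and a barrier is counted from the complex of the two partners. Split into its parts, the 14.2 kcal/mol of electronic energy to distort partner A, the 5.3 kcal/mol of electronic energy to distort partner B and the electronic interaction energy of -14.3 kcal/mol between them add up to the barrier of 5.2 kcal/mol in electronic energy above the separated molecules at B3LYP-D3(BJ)/def2-SVP in the gas phase. Counted from the complex, the climb comes out as a barrier in electronic energy above the complex of the two partners at ωB97M-V/def2-TZVP//B3LYP-D3(BJ)/def2-SVP in the gas phase that comes to 15.7 kcal/mol. On the height of this climb, the blind forecast of 15.0 kcal/mol for the barrier in electronic energy above the complex of the two partners at ωB97M-V/def2-TZVP//B3LYP-D3(BJ)/def2-SVP in the gas phase was 0.7 kcal/mol too low, which counts as a hit. Beyond the saddle point, the computed path ends with a reaction energy in electronic energy between the minima at the two ends of the path at ωB97M-V/def2-TZVP//B3LYP-D3(BJ)/def2-SVP in the gas phase that comes to -56.4 kcal/mol.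

What remains is how far the bonding has come at the saddle point. A word on terms: by bond order is meant the Wiberg bond order in the IAO basis, by charge the IAO charge, at B3LYP-D3(BJ)/def2-SVP. For the two new bonds, C4-C7 stands at 25% of its change in bond order at the transition state, and O9-C6 stands at 18% of its change in bond order. On average the two forming bonds stand at 21% of their change in bond order. As to where the saddle point lies on the path, the blind forecast that the transition state would be central does not hold: this is an early transition state.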